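Take nothing on trust, and begin with what the drawing shows: `C[C:1]#[N+:5][S-:3].CCC[C:9]#[N:2]>>CCC[c:9]1[s:3][n:5][c:1](C)[n:2]1`. In the left-hand molecule C1 carries a methyl group and is triple-bonded to N5, which bears the positive formal charge. N5 is joined to S3, which bears the negative formal charge. In its partner C9 carries a propyl group and is triple-bonded to N2. Two bonds form: C1-N2 and S3-C9. The product as drawn holds a five-membered ring. In that ring the methyl group stands on C1 and the propyl group on C9. As drawn, from left to right, this step is a 1,3-dipolar cycloaddition of a nitrile sulfide to a cyano group.

Is the barrier of this saddle point one number, or several? What has to be known before a height can be quoted? From which starting point is it counted, with which level of theory, and in what surroundings?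

The terms need fixing before any height: the level is ωB97M-V/def2-TZVP//B3LYP-D3(BJ)/def2-SVP in the gas phase, the energies are given in electronic energy and a barrier is counted from the separated molecules, unless something else is named. For the saddle point of this step, the calculation arrives at a barrier that comes to 7.2 kcal/mol in electronic energy above the separated molecules at ωB97M-V/def2-TZVP//B3LYP-D3(BJ)/def2-SVP in the gas phase.

What becomes of that height when the zero moves? The two molecules also form a complex, a minimum with a count of its own. That second zero brings a barrier that comes to 16.9 kcal/mol in electronic energy above the complex of the two partners at ωB97M-V/def2-TZVP//B3LYP-D3(BJ)/def2-SVP in the gas phase. How far apart do the two zeros lie at the level of the geometries? Counted from the complex of the two partners the barrier in electronic energy at B3LYP-D3(BJ)/def2-SVP in the gas phase is 11.8 kcal/mol higher than counted from the separated molecules. Keep basis-set superposition in mind: with a double-zeta basis, partners that sit close use each other's basis functions, so the complex and the saddle point both come out a few kcal/mol too low relative to the separated molecules.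

What happens when the structures stay and only the method is exchanged? One set of structures, the saddle point and the minima on both sides as optimised at B3LYP-D3(BJ)/def2-SVP, gives a barrier in electronic energy above the separated molecules in the gas phase of 3.8 kcal/mol at B3LYP-D3(BJ)/def2-SVP, 4.5 kcal/mol at B3LYP-D3(BJ)/6-31G(d), 6.5 kcal/mol at B3LYP-D3(BJ)/def2-TZVP, 4.9 kcal/mol at PBE0-D3(BJ)/def2-TZVP and 7.2 kcal/mol at ωB97M-V/def2-TZVP. What does each exchange amount to, measured against the level of the geometries? Going from B3LYP-D3(BJ)/def2-SVP to B3LYP-D3(BJ)/6-31G(d)//B3LYP-D3(BJ)/def2-SVP, in electronic energy in the gas phase, moves the barrier, counted from the separated molecules, by 0.7 kcal/mol: the two values count as about the same. Next, going from B3LYP-D3(BJ)/def2-SVP to B3LYP-D3(BJ)/def2-TZVP//B3LYP-D3(BJ)/def2-SVP, in electronic energy in the gas phase, raises the barrier, counted from the separated molecules, by 2.7 kcal/mol. Then, going from B3LYP-D3(BJ)/def2-SVP to PBE0-D3(BJ)/def2-TZVP//B3LYP-D3(BJ)/def2-SVP, in electronic energy in the gas phase, raises the barrier, counted from the separated molecules, by 1.1 kcal/mol.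

One question about the surroundings is still open: what does a continuum around the molecules do to the count? Going from the gas phase to a conductor-like polarizable continuum model of toluene at B3LYP-D3(BJ)/def2-SVP, in electronic energy, raises the barrier, counted from the separated molecules, by 3.2 kcal/mol, and going from the gas phase to the SMD (solvation model based on density) continuum model of toluene at B3LYP-D3(BJ)/def2-SVP, in electronic energy, raises the barrier, counted from the separated molecules, by 3.5 kcal/mol. Then, going from the gas phase to a conductor-like polarizable continuum model of acetonitrile at B3LYP-D3(BJ)/def2-SVP, in electronic energy, raises the barrier, counted from the separated molecules, by 6.3 kcal/mol, and going from the gas phase to the SMD (solvation model based on density) continuum model of acetonitrile at B3LYP-D3(BJ)/def2-SVP, in electronic energy, raises the barrier, counted from the separated molecules, by 6.4 kcal/mol.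

Where does the step lead, once the ring stands? The path shows a -38.7 kcal/mol reaction energy in electronic energy between the minima at the two ends of the path at B3LYP-D3(BJ)/def2-SVP in the gas phase. The step shows a -45.3 kcal/mol reaction energy in electronic energy between the minima at the two ends of the path at ωB97M-V/def2-TZVP//B3LYP-D3(BJ)/def2-SVP in the gas phase.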